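`[CH:9]#[N+:3][NH-:5].CC(=O)OC[C:1]1=[CH:8]CCCC1>>CC(=O)OC[C@:1]12CCCC[C@H:8]1[CH:9]=[N:3][NH:5]2`

`[CH:9]#[N+:3][NH-:5].CCC[C:1]1=[CH:8]CCCC1>>CCC[C@:1]12CCCC[C@H:8]1[CH:9]=[N:3][NH:5]2`

The two reactions drawn here belong to one class: read from left to right, each is a 1,3-dipolar cycloaddition of a nitrile imine to an alkene.

Both the acetoxymethyl member and the propyl member start from the same nitrile imine, an open chain of C9, N3 and N5 with one hydrogen on C9 and one on N5. As drawn, C9 and N3 are triply bonded, N3 carries a formal positive charge and N5 a formal negative charge. Both alkene partners contain a six-membered carbocycle with one ring double bond, C8-C1; C8 bears a hydrogen and C1 bears the substituent. In each reaction two bonds form, C9-C8 and N5-C1, and no bond is drawn as breaking. C8-C1 drops to a single bond, and C9-N3 is drawn as a double bond in the product, which has no formal charges. The one group changed is the substituent on C1, an atom that gains a bond. The acetoxymethyl member has there a methylene joined to the oxygen of an acetate ester; the propyl member has an unbranched chain of three carbons. Each product is a fused bicycle: a five-membered ring of C1, C8, C9, N3 and N5 shares the C8-C1 bond with the six-membered carbocycle.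

The two barriers have the same kind of zero: the separated molecules; one set of geometries, from B3LYP-D3(BJ)/def2-SVP, serves both kinds of energy, and the harmonic frequencies come from there too; which barrier is the lower is said only for gaps over 1.0 kcal/mol; the barriers are given at B3LYP-D3(BJ)/def2-SVP, in the gas phase, all of them; the zero-point-corrected energy is the electronic energy plus the zero-point energy of the harmonic vibrations. For the acetoxymethyl member the barrier in electronic energy is 4.0 kcal/mol, for the propyl member it is 7.4 kcal/mol; between the two lies a gap of 3.4 kcal/mol, the acetoxymethyl member being the lower. The acetoxymethyl member's barrier stands at 5.6 kcal/mol and the propyl member's at 8.6 kcal/mol in the zero-point-corrected energy; the gap is 3.0 kcal/mol, and the lower barrier is the acetoxymethyl member's. With the change of the kind of energy the acetoxymethyl member's barrier moves by +1.6 kcal/mol and the propyl member's by +1.2 kcal/mol; the gap, the propyl member's barrier less the acetoxymethyl member's, goes from +3.4 kcal/mol to +3.0 kcal/mol: a move of 0.4 kcal/mol. Over 51 counted pairs, made of 66 reactions of this class, a gap moves by 0.2 kcal/mol in the median where a barrier moves by 1.4 kcal/mol (sizes alone), and by 0.3 kcal/mol or less in eight pairs of ten; 34 of the pairs have a gap that is called in electronic energy: in the zero-point-corrected energy the order is kept in 32 of these, turned round in none and too close to call in 2; this pair is one of those counted. If a further pair of this class is in question, the estimate of the gap in the zero-point-corrected energy is the gap in electronic energy, to within 0.3 kcal/mol in eight cases of ten; a single barrier is another matter: its median move, 1.4 kcal/mol, is at least twice the gap's, 0.2 kcal/mol; these numbers leave aside how near the harmonic treatment comes to the truth. Worked on this pair: a move of 0.4 kcal/mol, beyond the allowance of 0.3 kcal/mol; the pair's order holds: the acetoxymethyl member has the lower barrier in electronic energy and in the zero-point-corrected energy.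

How often such an estimate holds was counted on some computed cases of the class; for further cases it may hold less often.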